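On seeing `C/[N+:6]([CH2-:1])=[CH:3]\C.c1cncc(C[C:2]#[CH:8])c1>>C[N:6]1[CH2:1][CH:8]=[C:2](Cc2cccnc2)[C@@H:3]1C`, the forecaster reasoned that the molecule on the left would be highly reactive. As drawn, from left to right, this step is a 1,3-dipolar cycloaddition of an azomethine ylide to an alkyne. Partner A is `[CH2-:1]/[N+:6](C)=[CH:3]/C`, which bears C1, C3 and N6, and partner B is `[CH:8]#[C:2]Cc1cccnc1`, which bears C2 and C8. The drawing shows a bare methylene end at C1 with a formal negative charge, a formal positive charge on N6, and a methyl group on C3. C2 bears the pyridylmethyl group, and C8 is the terminal carbon of the triple bond. C3-C2 and C1-C8 form, and a five-membered ring closes through N6. What the drawing alone can show stops there.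

The forecaster judged partner A to be a nonstabilized dipole. It reasoned that the pyridylmethyl group would act as a weak alkyl donor and would do little to polarize the triple bond. The forecaster argued that two carbon-carbon sigma bonds would form at the cost of pi bonds alone, and it mistakenly held that the closing of a ring would add to that gain, though this ring brings no stabilization of its own. The forecaster concluded that the step should be strongly exothermic. It inferred from this an early transition state with long forming bonds. The forecaster expected a low barrier because the ylide would be very reactive. For the two forming bonds, the forecaster reasoned that C1-C8 would be the shorter one because the charge of the ylide would be concentrated on C1. It argued that C3-C2 would be noticeably longer because that bond would join two substituted carbons.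

The items to set against the calculation are the barrier, the two distances and the position of the saddle point. Unless something else is named, an energy here is an electronic energy at ωB97M-V/def2-TZVP on geometries from B3LYP-D3(BJ)/def2-SVP in the gas phase and a barrier is counted from the separated molecules. For the step as a whole the calculation has a -93.3 kcal/mol reaction energy in electronic energy between the separate, relaxed molecules of the two sides at ωB97M-V/def2-TZVP//B3LYP-D3(BJ)/def2-SVP in the gas phase. The saddle point comes with a 3.2 kcal/mol barrier in electronic energy above the complex of the two partners at ωB97M-V/def2-TZVP//B3LYP-D3(BJ)/def2-SVP in the gas phase. The same saddle point carries a -3.4 kcal/mol barrier in electronic energy above the separated molecules at ωB97M-V/def2-TZVP//B3LYP-D3(BJ)/def2-SVP in the gas phase. The blind forecast of 9.0 kcal/mol for the barrier in electronic energy above the separated molecules at ωB97M-V/def2-TZVP//B3LYP-D3(BJ)/def2-SVP in the gas phase turned out 12.4 kcal/mol too high. The separated molecules first bind to a complex that lies 6.6 kcal/mol below them; the saddle point lies above that complex and below the separated molecules: hence the minus sign.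

The geometry of the saddle point comes next, and the optimised structure has C3-C2 at 2.61 Å at the transition state. The forecast of 2.50 Å for C3-C2 turned out 0.11 Å too short, which counts as a hit. The second new bond stands with C1-C8 at 2.52 Å. On this distance, the forecast of 2.22 Å for C1-C8 turned out 0.30 Å too short. C3-C2 at the transition state, 2.61 Å, is longer than C1-C8, 2.52 Å. The ring of `C[C@H:3]1[C:2](Cc2cccnc2)=[CH:8][CH2:1][N:6]1C` has C3-C2 at 1.53 Å at the product end of the path and C1-C8 at 1.51 Å.

Distances give one account of the saddle point, and electron counts give another. The bond orders are of Wiberg's kind, in the IAO basis and the charges are IAO charges, at B3LYP-D3(BJ)/def2-SVP. On that scale the saddle point shows a C3-C2 bond order of 0.16 at the transition state and a C1-C8 bond order of 0.19. Within the two partners the computed structure has a C3-N6 bond order of 1.35, a C1-N6 bond order of 1.33 and a C2-C8 bond order of 2.67.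

The frontier orbitals of the two partners are the next matter, beginning with the HOMO of partner A at -3.9 eV at B3LYP-D3(BJ)/def2-SVP and the LUMO of partner B at -0.9 eV at B3LYP-D3(BJ)/def2-SVP. The gap from the HOMO of partner A to the LUMO of partner B at B3LYP-D3(BJ)/def2-SVP, 3.0 eV, is smaller than the gap from the HOMO of partner B to the LUMO of partner A at B3LYP-D3(BJ)/def2-SVP, 7.1 eV. At the saddle point, partner A has given up 0.13 e of charge at the transition state, and partner B has taken up 0.13 e of charge at the transition state.

How far have the two new bonds come at the saddle point? C3-C2 has made 15% of its change in bond order at the transition state, and C1-C8 has made 17% of its change in bond order. On average the two forming bonds stand at 16% of their change in bond order. C1-C8 and C3-C2 are about equally far along at the transition state, with a synchronicity of 0.93 at the transition state. The path runs in one stage. The blind forecast that the transition state would be early holds: the transition state is early.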